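In `CO[C:4]([CH:3]=[CH2:9])=[CH2:1].C[C:7](C=O)=[CH2:6]>>CO[C:4]1=[CH:3][CH2:9][CH2:6][C@:7](C)(C=O)[CH2:1]1`, the substituents next to the reacting carbons stand on C4 and C7. The first reactant is an open-chain diene with the carbon chain C1, C4, C3, C9 and double bonds at C4-C1 and C3-C9. A methoxy group sits on the inner carbon C4, directly next to the methylene end C1, while the inner carbon C3 carries one hydrogen and C9 is the second methylene end. The second reactant, the dienophile, is an aldehyde with the double bond C6-C7. Its C6 is a methylene end with no substituent, and C7 bears a methyl group and a formyl group. Two bonds form between the reactants: the new bond C9-C6 joins one diene end to the methylene end, and the new bond C1-C7 joins the other diene end to the substituted alkene carbon. Within the diene, C4-C1 drops to a single bond, C9-C3 drops to a single bond, and C3-C4 rises to a double bond, while C6-C7 drops to a single bond in the former alkene. The product has a new six-membered ring, in which C7 now bears the methyl group, the formyl group and two ring carbons.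

The numbers of 50 reactions of our own computing, each, as drawn, a Diels-Alder reaction, stand together on a card (a summary in numbers, counted over reactions of one class) of this reaction's class; these reactions all pair itaconic anhydride or a monosubstituted alkene with a 1-substituted or 2-substituted open-chain diene, or a 1,1-disubstituted alkene with a 2-substituted one; where a reaction has more than one path, the card counts the one that puts the dienophile's carbonyl group on its double bond exo (away from the diene's inner carbons) and places the carbon that bears it 1,3 to the diene's substituted carbon on the new ring. Energies are electronic energies at ωB97M-V/def2-TZVP//B3LYP-D3(BJ)/def2-SVP in the gas phase; a barrier counts from the separated molecules. 16.7 kcal/mol is the card's median barrier, and 15.3 kcal/mol to 22.0 kcal/mol holds eight of ten of its barriers. With each member left out in turn, the median of the others misses its barrier by 2.0 kcal/mol on the mean and comes within two kcal/mol for 72% of them. Estimated from the other members alone, this reaction's barrier is 16.7 kcal/mol. The calculation on this reaction itself puts the barrier at 21.6 kcal/mol. The range of eight in ten of the card's barriers has this one inside it. At 4.9 kcal/mol too low, the estimate's miss is larger than the card's mean error of 2.0 kcal/mol. Of the two forming bonds the card counts, in each reaction, the shorter and the longer; at the saddle point, in eight of ten of the card's reactions the shorter forming bond (C9-C6 here) measures between 2.05 Å and 2.13 Å; the card's estimate is 2.10 Å, the calculated length 1.99 Å; in eight of ten of the card's reactions the longer forming bond (C1-C7 here) measures between 2.39 Å and 2.50 Å; the card's estimate is 2.45 Å, the calculated length 2.61 Å.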